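How far along its path does the saddle point of this step lie, and where does that put it among steps of its own kind?

Let us start at the drawing, with nothing but the structures in hand: `c1ccc([C:4]#[N+:3][N-:7][C:2](c2ccoc2)=[CH2:8])cc1>>c1ccc([C:4]2=[N:3][N:7]=[C:2](c3ccoc3)[CH2:8]2)cc1`. Take the reactant, `[CH2:8]=[C:2]([N-:7][N+:3]#[C:4]c1ccccc1)c1ccoc1`, and go along its chain atom by atom. C4 carries a phenyl ring and is joined by a triple bond to N3, which bears a formal positive charge. N3 is bonded to N7, which bears a formal negative charge. N7 is bonded to C2, and C2 carries a furan ring, attached through a ring carbon that is not itself bonded to the ring oxygen. C2 is joined by a double bond to C8, a methylene end with two hydrogens and no other group. Of the two end carbons of the chain, C4 bears the phenyl ring and C8 bears hydrogens alone. The furan ring stands next to C8, on C2, and the phenyl ring stands next to N3.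

The product is `c1ccc(C2=NN=C(c3ccoc3)C2)cc1`. Beside the phenyl and furan rings it holds a further five-membered ring, made of two neighbouring nitrogens and three carbons, and it carries no formal charges.

As drawn, from left to right, this step is a 1,5-electrocyclisation of an N-vinyl nitrile imine.

Now follow the bonds one at a time. One bond forms: C4-C8 closes the ring between the two ends of the chain. No bond breaks as drawn; the other three changes are changes of order. C4-N3 drops from a triple to a double bond. C2-C8 drops to a single bond. N7-C2 rises to a double bond. The bond between the two nitrogens is drawn single on both sides.

Walk round the new ring in the product: C4 is doubly bonded to N3, N3 singly bonded to N7, N7 doubly bonded to C2, C2 singly bonded to C8, and C8 singly bonded to C4. C8 keeps its two hydrogens, the phenyl ring stays on C4, and the furan ring stays on C2. Four bonds change in this step, and C4-C8 is the new one. How far has it come at the saddle point, and where does that stand among the steps of its class?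

Counted from the minimum at the reactant end of the path, the energies are electronic, at B3LYP-D3(BJ)/def2-SVP in the gas phase; how far a bond has come is measured by the share made of its change in Wiberg bond order from end to end of the path. 16.5 kcal/mol is the barrier, -40.8 kcal/mol the reaction energy. The saddle point has C4-C8 at 2.42 Å (bond order 0.31). The forming bond has come 26% of its way at the saddle point; the 104 steps of its class computed alike show a median of 26%, eight of ten between 25% and 28%: this step lies at that median. These steps split at their median reaction energy, -39.9 kcal/mol: the more downhill half has its saddle points at a median of 26%, the other half at 27%: within a point of each other: in this class the two halves do not part; this step is of the more downhill half. Three classes, computed alike and ordered by their median reaction energies, each with that median and, behind it, the median of how far the bonds have come at its saddle points: this step's own class, 104 steps: -39.9 kcal/mol, 26%; 190 steps of the kind a propargyl Claisen-type [3,3]-sigmatropic rearrangement to an allene: -24.2 kcal/mol, 38%; 330 steps of the kind a four-electron ring opening of a 1-azetine: -6.0 kcal/mol, 47%. Within 2 points of the median of this step's class: there lie eight of ten or more of its steps, and so much a next step of the class has to allow for. With the geometries unchanged, a better level, ωB97M-V/def2-TZVP, gives this step a reaction energy of -51.2 kcal/mol. At ωB97M-V/def2-TZVP the median reaction energy for this step's class would be about -51 kcal/mol in place of -39.9 kcal/mol.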